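On seeing `OC/[CH:7]=[CH:2]/[O:3][CH2:8][CH:5]=[CH2:1]` beside `OC[C@H:7]([CH2:1][CH:5]=[CH2:8])[CH:2]=[O:3]`, the forecaster pictured a pericyclic shift in which six atoms close into a cyclic array. O3, C2 and C7 lie on one side, C8, C5 and C1 on the other. As drawn, O3-C8 breaks and C7-C1 forms. C2-O3 rises to a double bond and C7-C2 drops to a single bond. On the allyl side C8-C5 rises to a double bond and C5-C1 drops to a single bond. C7 also carries a hydroxymethyl group, which takes no part in these changes.

Where along the reorganisation would the saddle point lie? The forecaster reasoned that the gain of a strong carbonyl group should make the step release energy. It expected both partial bonds to be substantially engaged at the top all the same, so the guess was a central transition state.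

How high would the barrier be? The forecaster thought the hydroxymethyl group should matter only slightly, since it would not conjugate with the reacting atoms. It reasoned that the unsubstituted allyl part would bring no extra stabilisation. The boat arrangement was expected to cost extra energy over a chair, because the orbitals developing on C2 and C5 would point toward one another. The forecaster concluded that the boat barrier should lie above its estimate for the chair by that cost.

What of the two partial bonds? The forecaster argued that breaking at oxygen should run slightly in front of forming at carbon, since it judged the carbon-oxygen bond the more polarisable one. It expected the breaking distance to be the shorter of the two, and it thought that the boat would stretch both.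

Now to the optimised saddle point, whose reacting atoms form a ring of six atoms in a boat shape, with a single imaginary frequency of 392i cm-1. The forming bond comes out as C7-C1 at 2.44 Å at the transition state, against C7-C1 at 1.53 Å at the product end of the path. The blind forecast of 2.28 Å for C7-C1 at the transition state is 0.16 Å shorter than the calculated value.

The next question is the bond to oxygen. It starts with O3-C8 at 1.42 Å at the reactant end of the path, and the saddle point has O3-C8 at 2.00 Å at the transition state. On this distance, the forecast of 1.98 Å for O3-C8 is 0.02 Å shorter than the calculated value and counts as a hit.

How far have the bonds come in electronic terms? Here charges are IAO charges and bond orders are Wiberg bond orders in the IAO basis, at B3LYP-D3(BJ)/def2-SVP. In the calculation C7-C1 has covered 27% of the way to its product bond order at the transition state, while O3-C8 has covered 60% of the way to its product bond order. The four bonds that change their order show a bond order of 1.43 for C2-O3, a bond order of 1.41 for C8-C5 and a bond order of 1.49 for C7-C2, along with a bond order of 1.55 for C5-C1. Across the two bonds that form and break, on average the two forming and breaking bonds stand at 44% of their change in bond order. As to the place of the saddle point, the blind forecast that the transition state would be central holds: this is a central transition state.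

The energies remain. For these, barriers are counted from the minimum at the reactant end of the path; unless something else is named they are given in electronic energy with zero-point energy, in the gas phase, at ωB97M-V/def2-TZVP//B3LYP-D3(BJ)/def2-SVP. The two ends of the path are separated by a reaction energy in electronic energy with zero-point energy between the minima at the two ends of the path at ωB97M-V/def2-TZVP//B3LYP-D3(BJ)/def2-SVP in the gas phase that comes to -18.0 kcal/mol. Among the other functionals, one single-point evaluation gives a 27.6 kcal/mol barrier in electronic energy with zero-point energy above the minimum at the reactant end of the path at B3LYP-D3(BJ)/def2-TZVP//B3LYP-D3(BJ)/def2-SVP in the gas phase. Another gives a 36.3 kcal/mol barrier in electronic energy with zero-point energy above the minimum at the reactant end of the path at M06-2X/def2-TZVP//B3LYP-D3(BJ)/def2-SVP in the gas phase. The climb itself comes out as a 35.0 kcal/mol barrier in electronic energy with zero-point energy above the minimum at the reactant end of the path at ωB97M-V/def2-TZVP//B3LYP-D3(BJ)/def2-SVP in the gas phase. Regarding its height, the blind forecast of 35.5 kcal/mol for the barrier in electronic energy with zero-point energy above the minimum at the reactant end of the path at ωB97M-V/def2-TZVP//B3LYP-D3(BJ)/def2-SVP in the gas phase lies 0.5 kcal/mol over the calculated value and counts as a hit.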